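Which bonds are made and broken in `CC[C:7](CC)=[N+:6](C)[BH-:3](C)C>>CC[CH:7](CC)[N:6](C)[B:3](C)C`, and what does the calculation give for its barrier?

The step drawn here, read from left to right, is a hydride shift from boron to carbon in the Lewis adduct of a borane and an imine. The step starts from the Lewis adduct of the borane and the imine, and the B-N bond stays; the saddle point and the path are computed here for that adduct alone, in the gas phase.

The bond to be made is H3-C7 and the bond to be broken is B3-H3; in the same step C7-N6 drops to a single bond. H3 passes from B3 to C7, two atoms that are both bonded to N6. In the reactant, C7 carries two ethyl groups and its double bond to N6, and it bears no hydrogen. N6 carries a methyl group and B3 as well, and it has a formal positive charge. B3 carries two methyl groups and H3, and it has a formal negative charge. In the product, C7 has four single bonds: to the two ethyl groups, to the former H3 and to N6. With two like ethyl groups on it, C7 is no stereocentre. N6 is a neutral nitrogen with three single bonds, to C7, to its methyl group and to B3. B3 is a neutral boron with three substituents: N6 and its two methyl groups.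

Every structure stays as optimised in the gas phase; a solvent model changes the energy alone; a barrier is counted from the reactant at its lowest located minimum; all barriers rest on electronic energies from B3LYP-D3(BJ)/def2-SVP. For this step a barrier of 26.2 kcal/mol in the gas phase stands beside one of 27.3 kcal/mol in a conductor-like polarizable continuum model of toluene: a change of +1.1 kcal/mol. In the class as counted, 108 steps, the same change of medium shifts the barrier by +1.4 kcal/mol in the median, and by +1.0 kcal/mol to +1.8 kcal/mol in eight of ten; this step, itself counted, lies within that span. Should a further step of the class come up, to get the barrier in the conductor-like model of toluene, add 1.4 kcal/mol to the one in the gas phase; the margin that goes with the estimate is 0.4 kcal/mol (so far does the span reach from its median); the margin is as wide as the shift scatters in the class and says nothing of a model's accuracy. For the step at hand, 26.2 kcal/mol plus 1.4 kcal/mol gives 27.6 kcal/mol; the barrier computed in the conductor-like model of toluene is 27.3 kcal/mol; the two lie 0.3 kcal/mol apart, inside the margin; without the 1.4 kcal/mol of the rule the gap is 1.1 kcal/mol.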